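`C[C:2](C)=[N+:1]=[N-:6].c1coc([C:7]#[CH:9])c1`

I start with the groups. Two methyl groups sit on C2. C2 is double-bonded to N1, and N1 is double-bonded to N6, the end of the chain. C7 carries a furan ring and is triple-bonded to C9, which carries one hydrogen. I write the step down: `C[C:2](C)=[N+:1]=[N-:6].c1coc([C:7]#[CH:9])c1>>C[C:2]1(C)[N:1]=[N:6][C:7](c2ccco2)=[CH:9]1`. Two bonds must form, C2-C9 and N6-C7, and that closes a ring of five atoms.

The step drawn here, read from left to right, is a 1,3-dipolar cycloaddition of a diazo compound to an alkyne.

I have no number yet, and I take the barrier question first. The forecaster reasoned that the two methyl groups would raise the dipole's highest occupied orbital and make it more reactive. It thought the furan ring would lower the alkyne's empty orbital. The forecaster assumed that the dipole would pay for losing its conjugation energy. It inferred a figure for the barrier from these arguments. For the energy of the whole step, the forecaster reasoned that two pi bonds would be traded for two new sigma bonds. It argued that the product would keep a carbon-carbon double bond conjugated with the azo group and the furan ring. It inferred a figure for the reaction energy too.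

Now I need the convention. The setting, unless another is named: electronic energy, ωB97M-V/def2-TZVP//B3LYP-D3(BJ)/def2-SVP, the gas phase, with a barrier measured from the separated molecules.

The calculation gives a 10.9 kcal/mol barrier at ωB97M-V/def2-TZVP//B3LYP-D3(BJ)/def2-SVP in the gas phase, in electronic energy, above the separated molecules. As for the climb itself, the blind forecast of 14.0 kcal/mol for the barrier in electronic energy above the separated molecules at ωB97M-V/def2-TZVP//B3LYP-D3(BJ)/def2-SVP in the gas phase was 3.1 kcal/mol too high.

One saddle point can carry several numbers, and I go through them kind by kind. Next on my list comes an 11.7 kcal/mol barrier at ωB97M-V/def2-TZVP//B3LYP-D3(BJ)/def2-SVP in the gas phase, in electronic energy with zero-point energy, above the separated molecules. The enthalpy of activation is the heat that the system must take up at constant pressure to reach the saddle point from its starting molecules. For that quantity I write down an 11.3 kcal/mol barrier at ωB97M-V/def2-TZVP//B3LYP-D3(BJ)/def2-SVP in the gas phase, in enthalpy, above the separated molecules. Free energy is the next kind on my list. I note a 23.1 kcal/mol barrier at ωB97M-V/def2-TZVP//B3LYP-D3(BJ)/def2-SVP in the gas phase, in free energy (harmonic, 1 atm), above the separated molecules. The low modes get their own treatment, and that yields a 24.3 kcal/mol barrier at ωB97M-V/def2-TZVP//B3LYP-D3(BJ)/def2-SVP in the gas phase, in free energy (low modes after Grimme, 1 atm), above the separated molecules. The standard state is the last thing to change. Here I note a 21.2 kcal/mol barrier at ωB97M-V/def2-TZVP//B3LYP-D3(BJ)/def2-SVP in the gas phase, in free energy (harmonic, 1 M), above the separated molecules. Its partner with the low modes treated is a 22.4 kcal/mol barrier at ωB97M-V/def2-TZVP//B3LYP-D3(BJ)/def2-SVP in the gas phase, in free energy (low modes after Grimme, 1 M), above the separated molecules.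

Now the zero. The two partners can also start as a complex. From that minimum I read a 15.1 kcal/mol barrier at ωB97M-V/def2-TZVP//B3LYP-D3(BJ)/def2-SVP in the gas phase, in electronic energy, above the complex of the two partners. Beside it I put a 17.3 kcal/mol barrier at ωB97M-V/def2-TZVP//B3LYP-D3(BJ)/def2-SVP in the gas phase, in free energy (harmonic, 1 atm), above the complex of the two partners. I also keep a 16.6 kcal/mol barrier at ωB97M-V/def2-TZVP//B3LYP-D3(BJ)/def2-SVP in the gas phase, in free energy (low modes after Grimme, 1 atm), above the complex of the two partners. How far apart do the two zeros lie? Counted from the complex of the two partners the barrier in electronic energy at B3LYP-D3(BJ)/def2-SVP in the gas phase is 5.9 kcal/mol higher than counted from the separated molecules. One caution: in a basis of this size each partner borrows the other's basis functions once the two are close, which lowers the complex and the transition state by a few kcal/mol against the separated molecules (basis-set superposition).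

Where does the step lead? The path has a reaction energy of -55.4 kcal/mol at ωB97M-V/def2-TZVP//B3LYP-D3(BJ)/def2-SVP in the gas phase, in electronic energy, between the minima at the two ends of the path. The geometry method has a reaction energy of -49.6 kcal/mol at B3LYP-D3(BJ)/def2-SVP in the gas phase, in electronic energy, between the minima at the two ends of the path. The free molecules have a reaction energy of -62.8 kcal/mol at ωB97M-V/def2-TZVP//B3LYP-D3(BJ)/def2-SVP in the gas phase, in electronic energy, between the separate, relaxed molecules of the two sides. The blind forecast of -50.0 kcal/mol for the reaction energy in electronic energy between the separate, relaxed molecules of the two sides at ωB97M-V/def2-TZVP//B3LYP-D3(BJ)/def2-SVP in the gas phase was 12.8 kcal/mol too high.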